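In `Fc1ccc([C:10]#[N+:4][CH-:9]/[CH:2]=[CH:7]\[CH3:8])cc1>>Fc1ccc(/[CH:10]=[N:4]/[CH:9]=[CH:2]\[CH:7]=[CH2:8])cc1`, the bond H8-C10 has to be made and the bond H8-C8 has to be broken. As drawn, from left to right, this step is a [1,6] shift of hydrogen from a methyl group, cis to the dipole on the far carbon of the vinyl group, to the nitrile carbon of a C-vinyl nitrile ylide, giving a 2-azatriene. The reactant is a neutral open chain that carries two formal charges. C10 bears a benzene ring with a fluorine para to it and is joined by a triple bond to N4, which holds the plus charge. N4 is joined by a single bond to C9, a carbon with one hydrogen and the minus charge. C9 is bonded to C2, C2 is joined by a double bond to C7, and C7 bears the methyl carbon C8, which holds H8. C10 has no hydrogen in the reactant. In the product, the former H8 stands on C10, a double bond joins C10 to N4, and the formal charges are gone. C8-C7 rises to a double bond, with C8 now a methylene end. C2-C9 also rises to a double bond, and C7-C2 drops to a single bond. In this class one molecule passes through the saddle point; its barriers here are measured from the reactant at its lowest located minimum, at B3LYP-D3(BJ)/def2-SVP, gas phase, on that level's own geometries and harmonic frequencies. At absolute zero the vibrations still hold energy, the zero-point energy; its change up to the saddle point corrects the electronic barrier. In electronic energy the barrier is 10.5 kcal/mol, with zero-point energy 8.4 kcal/mol: this step's correction comes to -2.1 kcal/mol. 166 steps counted for the class: a median correction of -2.2 kcal/mol, four in five between -2.5 kcal/mol and -2.0 kcal/mol; this step's correction lies inside that range. Once 2.2 kcal/mol was taken off, the electronic barrier came within the margin, 0.3 kcal/mol, of the barrier with zero-point energy in at least four of five counted steps; estimate a further step likewise. Here: 8.3 kcal/mol with the median correction, 8.4 kcal/mol by the calculation: 0.1 kcal/mol apart, inside the margin.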